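`C[C@H:7]1[CH:2]=[CH:8][CH2:5][N:6]=[N:3]1>>C/[CH:7]=[CH:2]\[CH:8]=[CH2:5].[N:6]#[N:3]`

`O=C(C(F)(F)F)[C@H:7]1[CH:2]=[CH:8][CH2:5][N:6]=[N:3]1>>O=C(C(F)(F)F)/[CH:7]=[CH:2]\[CH:8]=[CH2:5].[N:6]#[N:3]`

The two reactions drawn here belong to one class: read from left to right, each is a retro-Diels-Alder loss of dinitrogen from a 3,6-dihydropyridazine to a diene.

The single change between the two structures is the group on C7: the methyl member carries a methyl group there, and the trifluoroacetyl member a trifluoroacetyl group, joined to C7 through its carbonyl carbon, which in turn bears the trifluoromethyl group. Everything else in the two drawings is the same. Each reactant is a six-membered ring of C7, C2, C8, C5, N6 and N3, with one double bond between C2 and C8 and another between N6 and N3. C5 is a methylene carbon, and C7 is a stereocentre bearing one hydrogen and the varied group. In both members two bonds of the ring break, C7-N3 and C5-N6, and no new bond arises between atoms that were apart. C7-C2 rises to a double bond, and C8-C5 rises to a double bond as well. C2-C8 drops to a single bond. N6-N3, drawn double in the ring, becomes the triple bond of dinitrogen. The varied group stands directly on a reacting atom: C7 is one of the two carbons whose bond to nitrogen breaks, and C5, the other, bears hydrogens alone. The products are dinitrogen and an open-chain diene running C7, C2, C8, C5, with the varied group at its C7 end and C5 as a methylene end.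

At 1.0 kcal/mol or less a gap counts as too close to call; one set of geometries, from B3LYP-D3(BJ)/def2-SVP, serves both levels; a barrier means, for both members, the height above the reactant at its lowest located minimum; the kind of energy and the medium stay the same throughout: electronic energy, in the gas phase.

At M06-2X/def2-TZVP the calculation gives 14.6 kcal/mol for the methyl member and 9.0 kcal/mol for the trifluoroacetyl member: the trifluoroacetyl member has the lower barrier, by 5.6 kcal/mol.

The methyl member's barrier stands at 15.7 kcal/mol and the trifluoroacetyl member's at 10.4 kcal/mol at ωB97M-V/def2-TZVP: the trifluoroacetyl member has the lower barrier, by 5.3 kcal/mol.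

Set against M06-2X/def2-TZVP, ωB97M-V/def2-TZVP moves the methyl member's barrier by +1.1 kcal/mol and the trifluoroacetyl member's by +1.4 kcal/mol; the trifluoroacetyl member's barrier less the methyl member's makes a gap of -5.6 kcal/mol before the change and of -5.3 kcal/mol after, a move of 0.3 kcal/mol.

Across 315 counted pairs of 253 reactions in this class, the median size of a barrier's move is 1.1 kcal/mol, that of a gap's move 0.2 kcal/mol; 0.3 kcal/mol or less is the move of eight gaps in ten; where the gap is called at M06-2X/def2-TZVP, in 146 pairs, the order holds at ωB97M-V/def2-TZVP in 133, turns in none and is too close to call in 13; the count takes in this pair too.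

As for a further pair of this class, carry the gap over from M06-2X/def2-TZVP to ωB97M-V/def2-TZVP unchanged and allow 0.3 kcal/mol, which covers eight cases of ten; a single barrier is another matter: its median move, 1.1 kcal/mol, is at least twice the gap's, 0.2 kcal/mol; none of these numbers says how accurate either level is.

Here the gap moves by 0.3 kcal/mol, which is within the allowance of 0.3 kcal/mol; the order of the two holds, with the trifluoroacetyl member the lower at M06-2X/def2-TZVP as at ωB97M-V/def2-TZVP.

How often such an estimate holds was counted on some computed cases of the class; for further cases it may hold less often.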